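Which bonds are made and broken in `C[S@:4](=[O:3])[C:5]1(c2ccccc2)CCC[CH2:7]1>>C[S:4][OH:3].c1ccc([C:5]2=[CH:7]CCC2)cc1`, and how high is the barrier of this step? The step drawn here, read from left to right, is a sulfoxide syn elimination. H7-O3 is the bond to make, and H7-C7 and C5-S4 are the two bonds to break. Start with the reactant, `C[S@:4](=[O:3])[C:5]1(c2ccccc2)CCC[CH2:7]1`, a single molecule. Its sulfur atom S4 is a stereocentre as drawn and carries a methyl group, the oxygen O3 on a double bond, and the ring carbon C5. C5 belongs to a five-membered carbon ring, bears a phenyl group as well, and has no hydrogen. Its ring neighbour C7 is a methylene carbon, and H7 is one of the two hydrogens on C7. Read along the bonds, the reacting atoms run O3, S4, C5, C7, H7. The step yields two molecules. In `[CH:7]1=[C:5](c2ccccc2)CCC1`, C7-C5 rises to a double bond within the ring, and C7 now bears one hydrogen. In `C[S:4][OH:3]`, S4 bears the methyl group and a single bond to O3, and O3 bears the former H7. The class here is one where one molecule passes through the saddle point; the barriers stand above the reactant at its lowest located minimum, and B3LYP-D3(BJ)/def2-SVP, gas phase, supplied energies, geometries and harmonic frequencies. The energy that vibrations keep at absolute zero, the zero-point energy, differs between starting point and saddle point: that difference is added to the electronic barrier. This step shows 19.2 kcal/mol as electronic barrier and 15.5 kcal/mol with zero-point energy, hence a correction of -3.7 kcal/mol. Over 127 counted steps of the class: a median correction of -3.9 kcal/mol, -4.3 kcal/mol to -3.6 kcal/mol for four in five; this step's correction lies inside that range. On a further step of the class take 3.9 kcal/mol off the electronic barrier and keep a margin of 0.4 kcal/mol: that held in at least four of five counted steps. Checked on this step itself: 15.3 kcal/mol from the rule, 15.5 kcal/mol from the calculation, a distance of 0.2 kcal/mol, inside the margin. B3LYP-D3(BJ)/def2-SVP puts this step's electronic barrier too low: on the same geometries ωB97M-V/def2-TZVP gives 33.7 kcal/mol.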